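`COc1ccccc1[C+]([CH:3]=[CH2:4])[CH:1]=[CH2:8]>>COc1ccccc1C1=[CH:1][CH2:8][CH2:4][CH+:3]1` (the 2-methoxyphenyl member) and `CC(C)(C)[C+]([CH:3]=[CH2:4])[CH:1]=[CH2:8]>>CC(C)(C)C1=[CH:1][CH2:8][CH2:4][CH+:3]1` (the tert-butyl member). The two reactions shown share their class: either one, taken from left to right as drawn, is a 4 pi electrocyclic ring closure of a pentadienyl cation.

Both reactions share one skeleton of five carbons. On the left-hand side of each stands an open-chain cation with its formal positive charge on the central carbon of that skeleton. This central carbon is bonded to C1 and to C3; C1 carries a double bond to C8, and C3 a double bond to C4. On the right-hand side of each stands a cation with a five-membered ring. The ring consists of the central carbon, C1, C8, C4 and C3. The right-hand side has one bond that the left-hand side lacks, the new bond C4-C8, which closes the ring. C1-C8 drops to a single bond, and C3-C4 drops to a single bond. The central carbon is joined to C1 by a double bond on the right-hand side, and the formal positive charge stands on C3. The one group changed is the substituent on the central carbon: the 2-methoxyphenyl member has a benzene ring there, with a methoxy group beside the point of attachment, and the tert-butyl member has a tert-butyl group. On both sides the group sits on that central carbon, an atom whose bonds change, next to C1 and C3.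

The structures of reactants and products were optimised once, in the gas phase, and both media use them; lower means further towards the negative; at 1.0 kcal/mol or less apart, two reaction energies are too close to call; the four reaction energies are electronic energies, computed at B3LYP-D3(BJ)/def2-SVP; a reaction energy is, for both members, the difference between the reactant and the product, each at its lowest located minimum, left-hand side subtracted from right-hand side. The reaction energies in the gas phase are -8.6 kcal/mol (the 2-methoxyphenyl member) and -19.5 kcal/mol (the tert-butyl member); the difference comes to 10.9 kcal/mol, and the lower value belongs to the tert-butyl member. Taken in a conductor-like polarizable continuum model of acetonitrile, the reaction energy is -13.9 kcal/mol in the 2-methoxyphenyl member's case and -22.4 kcal/mol in the tert-butyl member's; the difference comes to 8.5 kcal/mol, and the lower value belongs to the tert-butyl member. On paper, the tert-butyl member's reaction forwards and the 2-methoxyphenyl member's backwards add up to an exchange, whose energy is the tert-butyl member's reaction energy less the 2-methoxyphenyl member's. The 2-methoxyphenyl member's reaction energy shifts by -5.3 kcal/mol between the gas phase and the conductor-like model of acetonitrile; the tert-butyl member's shifts by -2.9 kcal/mol; with its sign, the difference is -10.9 kcal/mol before and -8.5 kcal/mol after the change, 2.4 kcal/mol apart. In this class, where 46 pairs of 33 reactions are counted, a reaction energy shifts by 4.7 kcal/mol in the median, a difference by 2.0 kcal/mol (sizes only); eight in ten differences change by 3.7 kcal/mol at most; of 44 pairs with a lower member in the gas phase, that member is still the lower in the conductor-like model of acetonitrile in 42, the other one in none, and the call is too close in 2; the pairs counted for the class include this pair. In the case of one more pair from this class, the difference in the gas phase is kept as the estimate in the conductor-like model of acetonitrile, with 3.7 kcal/mol either way covering eight cases out of ten; the ranking is kept in 42 of 44 ranked pairs; single reaction energies are shifted at least twice as much, 4.7 kcal/mol against 2.0 kcal/mol in the median; the 3.7 kcal/mol reflects how the differences scatter, not how accurate the continuum model is. Carried over unchanged, this pair's difference would be off by 2.4 kcal/mol, within the 3.7 kcal/mol allowed; the tert-butyl member stays the lower member, in the gas phase and in the conductor-like model of acetonitrile.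

How often such an estimate holds was counted on some computed cases of the class; for further cases it may hold less often.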